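The forecaster could see the two structures and the bonds that change, and it could see no number from the calculation. What it had was this reaction, as drawn: `c1cc2ccc(C3=NN([C@@H](c4occc4)C3)C[CH:6]=[O:8])cc2cc1.[N:5]1([C:2]2CCCC[CH:7]=2)CCC[C@H]1[C:3](=O)[OH:1]>>[C@@H:7]1([C@H:6](CN2N=C(c3cc4c(cc3)cccc4)C[C@@H]2c2occc2)[OH:8])/[C:2](=[N+:5]2/CCC[C@H]2[C:3]([O-:1])=O)CCCC1`.

In kind, the step is an addition of a proline enamine to an aldehyde.

Which atoms take part? C2 and C7 are the two carbons of the enamine double bond, with N5 on C2. C6 is the aldehyde carbon and carries O8. H1 is bonded to O1 of the carboxylic acid. The new bonds C6-C7 and O8-H1 form, and H1-O1 breaks. C2-C7 becomes single, N5-C2 becomes a double bond, and O8-C6 turns into a single bond. In the product, N5 bears the formal positive charge and O1 the formal negative one.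

How high should the barrier be? The forecaster reasoned that the acid would deliver H1 to O8 while C7 adds to C6. It expected the aldehyde to be fairly electrophilic because of the electron-withdrawing nitrogen next to its alpha position. The forecaster judged that the attack of the enamine should be easy. Separated charges in the gas phase would normally carry a penalty, but the forecaster reasoned that the proton transfer would neutralise the alkoxide. It also expected the ion pair to stay compact. The forecaster expected the cost to come from the lost enamine conjugation, the lost carbonyl pi bond and the organising of the ring. From these items it guessed one figure for the barrier.

Where should H1 stand at the transition state? The forecaster reasoned that a bare alkoxide would be far more basic than a carboxylate. It concluded that O8 should pull H1 strongly as C6-C7 shortens. It argued that an alkoxide could not develop in the gas phase without this help. The forecaster expected H1 near the middle of the span between the two oxygens. It guessed a length for each of the two bonds to H1, with H1-O1 expected to be the shorter of the two.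

Now the calculation. A neural network potential named OrbMol v2 produced both energies and geometries. For everything that comes next, barriers start from the complex of both partners, in gas-phase electronic energy.

How high is the barrier? For the step as a whole, the calculation yields a reaction energy of -8.2 kcal/mol, from the first minimum to the last. The climb comes out as a 10.7 kcal/mol barrier. The blind forecast of 10.0 kcal/mol for the barrier came out 0.7 kcal/mol too low. The start is one located arrangement of the partners, in one conformer, which need not be the lowest.

What do the carbons look like at the transition state? The optimised structure there has C6-C7 of length 2.05 Å in the transition state, and the product has C6-C7 at 1.56 Å at the product end.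

Next come the bonds around the reacting atoms. Wiberg bond orders are those of GFN2-xTB. The new carbon-carbon bond shows a bond order of 0.39 for C6-C7 at the transition state. The enamine unit shows a bond order of 1.37 for C2-C7, beside a bond order of 1.34 for N5-C2. The aldehyde and acid groups show a bond order of 1.48 for O8-C6, beside a bond order of 1.24 for O1-C3. The two bonds to the proton show a bond order of 0.67 for H1-O1, beside a bond order of 0.17 for O8-H1.

And the proton's distances? The acid shows H1-O1 of length 0.98 Å at the reactant end. The saddle point shows H1-O1 of length 1.03 Å in the transition structure. The guess of 1.18 Å for H1-O1 turned out 0.15 Å too long.

On the side of O8, the product shows O8-H1 at 0.99 Å at the path's end. The saddle point shows O8-H1 of length 1.46 Å at the saddle. The guess of 1.25 Å for O8-H1 turned out 0.21 Å too short. The potential approximates ωB97M-V with def2-TZVPD. The energy of the saddle point was lowered by three tenths of a kcal/mol, a shift fitted to DFT on like steps. Zero-point energy is left out of the electronic energies, and a hydrogen moves in this step.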